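Five atoms make up the ring in which the bonds change, and the reaction of the propyl member shows them as drawn: `CC(C)[C:2]#[N+:9][O-:5].CCC[C:8]#[N:3]>>CCC[c:8]1[o:5][n:9][c:2](C(C)C)[n:3]1`. C2, N9 and O5 are joined in a row in `CC(C)[C:2]#[N+:9][O-:5]`, with a formal plus charge on N9 and a formal minus charge on O5. C8 and N3 are the two atoms of the triple bond in `CCC[C:8]#[N:3]`. C2 stands at one end of the row and O5 at the other, and these two ends meet N3 and C8. Two bonds form: C2-N3 closes one side of the ring and O5-C8 closes the other. The drawing shows no bond that breaks. The triple bonds between C2 and N9 and between C8 and N3 end up as bonds of the ring in `CCCc1nc(C(C)C)no1`, where the formal charges are gone.

What differs from member to member? Only the group on C8. The molecule `CC(C)[C:2]#[N+:9][O-:5]` stays the same in all four, with the same branched group on C2, and the same five atoms make up the ring. The varied group is bonded directly to a reacting atom, and in the product it hangs on the ring carbon between O5 and N3.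

How do the four groups sort as drawn? Two of them reach C8 through a saturated carbon. The propyl member, `CCC[C:8]#[N:3]`, carries a plain chain of three carbons. The methoxymethyl member, `COC[C:8]#[N:3]`, carries a methylene carbon with an ether oxygen on it, and one carbon stands between that oxygen and C8. The other two reach C8 through a carbon of a ring. In the oxazol-2-yl member, `N#Cc1ncco1`, that carbon lies between the oxygen and the nitrogen of a five-membered ring. In the 3,5-difluorophenyl member, `N#Cc1cc(F)cc(F)c1`, it belongs to a six-membered ring of carbons, and one ring carbon separates it from each carbon that bears fluorine.

How high is the climb from the two separate molecules to the transition state, and how does it differ among these groups? What follows is electronic energy at ωB97M-V/def2-TZVP on geometries from B3LYP-D3(BJ)/def2-SVP in the gas phase, with each barrier counted from the separated molecules, wherever nothing else is named. The barrier in electronic energy above the separated molecules at ωB97M-V/def2-TZVP//B3LYP-D3(BJ)/def2-SVP in the gas phase for the 3,5-difluorophenyl member, 11.2 kcal/mol, is higher than that for the methoxymethyl member, 9.9 kcal/mol. Beside these stands a barrier for the oxazol-2-yl member of 11.6 kcal/mol in electronic energy above the separated molecules at ωB97M-V/def2-TZVP//B3LYP-D3(BJ)/def2-SVP in the gas phase. For the propyl chain on C8 the calculation has a barrier for the propyl member of 12.6 kcal/mol in electronic energy above the separated molecules at ωB97M-V/def2-TZVP//B3LYP-D3(BJ)/def2-SVP in the gas phase. Over the four members stands a range of 2.7 kcal/mol between the lowest and the highest value of the barrier in electronic energy above the separated molecules at ωB97M-V/def2-TZVP//B3LYP-D3(BJ)/def2-SVP in the gas phase in the series.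

Which other quantity changes along with these numbers? Now the reaction energies. In rising order of the reaction energy in electronic energy between the separate, relaxed molecules of the two sides at ωB97M-V/def2-TZVP//B3LYP-D3(BJ)/def2-SVP in the gas phase: the 3,5-difluorophenyl member, -62.7 kcal/mol, and the oxazol-2-yl member, -62.6 kcal/mol, about the same; the methoxymethyl member, -59.9 kcal/mol, and the propyl member, -59.4 kcal/mol, about the same. Does the reaction energy go along with the barrier here? Among the four members, in two of the three pairs that differ in both, the lower barrier in electronic energy above the separated molecules at ωB97M-V/def2-TZVP//B3LYP-D3(BJ)/def2-SVP in the gas phase goes with the higher reaction energy between the separate, relaxed molecules of the two sides, in the other one with the lower: the two do not go one way together; in one further pair the barrier differs though the reaction energy does not.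

Next come the two forming bonds at the transition state. How long are they in the optimised structures? The saddle points show 2.04 Å for C2-N3 and 2.21 Å for O5-C8 at the transition state of the propyl member and 2.07 Å for C2-N3 and 2.18 Å for O5-C8 at the transition state of the oxazol-2-yl member. The other two have 2.05 Å for C2-N3 and 2.17 Å for O5-C8 at the transition state of the methoxymethyl member and 2.05 Å for C2-N3 and 2.22 Å for O5-C8 at the transition state of the 3,5-difluorophenyl member.

How far have these bonds come by then? Here by bond order is meant the Wiberg bond order in the IAO basis, at B3LYP-D3(BJ)/def2-SVP. The transition state is early in all four members. On average the two forming bonds stand at 22% of their change in bond order at the transition state of the 3,5-difluorophenyl member, and on average the two forming bonds stand at 23% of their change in bond order at the transition state of the propyl member. On average the two forming bonds stand at 23% of their change in bond order at the transition state of the oxazol-2-yl member, and on average the two forming bonds stand at 23% of their change in bond order at the transition state of the methoxymethyl member.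

How evenly do C2-N3 and O5-C8 share the change? For the two members with a saturated carbon on C8 the calculation has a synchronicity of 0.85 at the transition state of the propyl member and a synchronicity of 0.88 at the transition state of the methoxymethyl member. For the two with a ring carbon on C8 it has a synchronicity of 0.88 at the transition state of the 3,5-difluorophenyl member and a synchronicity of 0.92 at the transition state of the oxazol-2-yl member. One member has a fact of its own to add: C2-N3 and O5-C8 are about equally far along at the transition state of the oxazol-2-yl member.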